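Look at the left side of `COC(=O)[C:7]1=[C:5](C(=O)N(C)C)[C@@H:3]2O[C@H:1]1[CH:4]=[CH:6]2>>COC(=O)[c:7]1[c:5](C(=O)N(C)C)[cH:3]o[cH:1]1.[CH:6]#[CH:4]`: the ester group sits on C7, the dimethylamide group sits on C5, and those two carbons share a ring double bond. Each of them has a bridgehead carbon as its neighbour: C1 next to C7, C3 next to C5. Both bridgeheads carry one hydrogen, and a single oxygen atom ties them to each other. The other double bond of the skeleton joins C4 and C6, two carbons with one hydrogen each and no substituent. C4 is bonded to C1, and C6 is bonded to C3. Count the rings as drawn: the six ring carbons make a six-membered ring, and the oxygen bridge across it makes two five-membered rings.

What has to happen to reach the right side? The piece made of C4 and C6 leaves as acetylene, and that takes two breaks: C3-C6 breaks and C1-C4 breaks. This is a Diels-Alder reaction read backwards. No new bond forms between atoms that were apart; everything else is a reshuffling of bond orders between atoms already joined. C3-C5 rises to a double bond, C7-C1 rises to a double bond, and C5-C7 drops to a single bond. C4-C6 ends as the triple bond of acetylene. What stays behind is the five-membered ring of the oxygen with C1, C7, C5 and C3, now a furan. Both carbonyl groups stay with it, the ester on C7 and the dimethylamide on C5, side by side on the ring. The hydrogens on C1 and C3 stay too, on the two carbons bonded to the oxygen.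

No structure was relaxed in a solvent: each number there rests on single points at the gas-phase geometries and is set against the gas phase; energies are electronic, at B3LYP-D3(BJ)/def2-SVP, the barrier counted from the minimum at the reactant end of the path; 0.5 kcal/mol or less counts as about the same.

The calculation gives the loss of acetylene a barrier of 37.9 kcal/mol in the gas phase.

Acetonitrile leaves the barrier unchanged to the tenth of a kcal/mol in the conductor-like model and raises it by 1.2 kcal/mol in SMD: the first counts as about the same as in the gas phase.

Toluene leaves the barrier unchanged to the tenth of a kcal/mol in the conductor-like model and raises it by 1.6 kcal/mol in SMD: the first counts as about the same as in the gas phase.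

Acetonitrile and toluene leave the barrier about where the other does, 0.0 kcal/mol apart, both in the conductor-like model.

By charge is meant the IAO charge.

The labelled atoms are the ring carbons of the bicyclic starting material, C1, C3, C4, C5, C6 and C7: C3-C6 and C1-C4 break there, C3-C5 and C7-C1 rise to double bonds, C5-C7 drops to a single bond, and C4-C6 ends as the triple bond of acetylene.

The labelled atoms bear 0.15 e more charge, whatever its sign, at the transition state than at the reactant end of the path.

In every 100 steps computed alike whose labelled atoms bear over 0.10 e more charge, signs aside, at the transition state, acetonitrile in the conductor-like model lowers the barrier in 64, raises it in 15 and leaves it about the same in 21: this step belongs to the 21 with about the same barrier; in SMD acetonitrile raises this step's barrier.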